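Let us put the reactant on the board, `C[C:5](=[C:6](C)C)[NH:1][C:9](=O)O`, and read what sits around the reacting atoms. N1 bears one hydrogen and is bonded to two carbons: C5 of the double bond and C9, the carbon of the carboxylic acid group. C5 bears one methyl group. C6, at the other side of the double bond, bears two methyl groups and has no bond to nitrogen.

From here the board forks. On channel 2, written `C[C:5](=[C:6](C)C)[NH:1][C:9](=O)O>>[H]/[N:1]=[C:5](\C)[C:6](C)(C)[C:9](=O)O`, N1-C9 breaks and C9-C6 forms; as drawn, N1-C5 rises to a double bond and C5-C6 drops to a single bond. The product `[H]/N=C(\C)C(C)(C)C(=O)O` is open-chain. On channel 1, written `C[C:5](=[C:6](C)C)[NH:1][C:9](=O)O>>C[C:5]1([C:9](=O)O)[C:6](C)(C)[NH:1]1`, N1-C9 breaks as well, while C9-C5 forms and N1-C6 forms, and C5-C6 drops to a single bond. Its product `CC1(C)NC1(C)C(=O)O` holds a ring of three atoms, one nitrogen and two carbons. In both channels the reacting atoms at the transition state form a ring of four atoms.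

What would one say from the drawings alone? The forecaster reasoned that the nitrogen lone pair pushes electron density toward C6, and it reasoned that C6 should therefore be the carbon best able to receive the carboxyl carbon. The forecaster thought that C5 would be the wrong carbon for an incoming carbon. It reasoned that channel 2 would keep its count of bonds and would have no small ring to build. The forecaster argued that channel 1 would have to organise the small ring while the carbon migrates, and that its transition state should inherit a penalty from that ring. The forecaster expected that channel 2 would have the lower barrier, by a moderate but clear margin.

Before any energy goes on the board, the convention: the level is B3LYP-D3/TZVP in the gas phase and the energies are given in electronic energy, unless something else is named; a barrier is counted from the reactant as the data set optimised it on its own. The energies are the RGD1 data set's own, at B3LYP-D3/TZVP; the set assigned each saddle point to its reaction with a trained classifier and reports no path followed from any of them at a DFT level; bond orders and charges are ours, at B3LYP-D3(BJ)/def2-SVP on the data set's geometries. On which channel comes out below: the blind forecast that channel 2 would have the lower barrier holds: the barrier in electronic energy at B3LYP-D3/TZVP in the gas phase (above the reactant as the data set optimised it on its own) on channel 2, 58.6 kcal/mol, is lower than that on channel 1, 98.2 kcal/mol. As for the size of the separation, the blind forecast of 8.0 kcal/mol for the gap by which channel 2 would lie below the other, both barriers taken in electronic energy at B3LYP-D3/TZVP in the gas phase (above the reactant as the data set optimised it on its own), came out 31.6 kcal/mol too small.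

Now we look at each saddle point in turn. For the language of charges and of how far a bond has come, the charges are IAO charges and the bond orders are of Wiberg's kind, in the IAO basis, at B3LYP-D3(BJ)/def2-SVP on the data set's geometries. The optimised saddle point of channel 2 shows lengths of 2.02 Å for C9-C6 and 1.50 Å for N1-C9 at the transition state of channel 2. On those two bonds: C9-C6 is further along than N1-C9 at the transition state of channel 2, and the transition state of channel 2 is early. We also write down for this channel a reaction energy on channel 2 of 5.3 kcal/mol in electronic energy at B3LYP-D3/TZVP in the gas phase (between the molecules of the two sides, each as the data set optimised it on its own).

Turning to channel 1, its saddle point has lengths of 1.53 Å for C9-C5 and 2.32 Å for N1-C6 and 1.75 Å for N1-C9 at the transition state of channel 1. For the carbon that migrates, at the transition state of channel 1, C9-C5 is further along than N1-C9. For the closing of the small ring, at the transition state of channel 1, N1-C9 is further along than N1-C6. In the calculation, the transition state of channel 1 is central. Setting the two product sides next to each other, the reaction energy in electronic energy at B3LYP-D3/TZVP in the gas phase (between the molecules of the two sides, each as the data set optimised it on its own) on channel 1, 23.9 kcal/mol, is higher than that on channel 2, 5.3 kcal/mol.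

So to the verdict on the two barriers: channel 2 has the lower barrier of the two channels told here. In figures, the barrier in electronic energy at B3LYP-D3/TZVP in the gas phase (above the reactant as the data set optimised it on its own) of channel 2 lies 39.6 kcal/mol below that of channel 1.

What sets the two saddle points apart in charge? We take the migrating carbon, where the charge on C9 at the transition state of channel 1, 0.52 e, and that at the transition state of channel 2, 0.52 e, are about the same. At the nitrogen, the charge on N1 at the transition state of channel 1, -0.48 e, is more negative than that at the transition state of channel 2, -0.24 e. Does the charge on N1 go along with the barrier here? In this pair the lower barrier in electronic energy at B3LYP-D3/TZVP in the gas phase goes with the less negative charge on N1 at the transition state.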